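Question: for the rearrangement `C1O[CH2:8][CH:4]1[O+:5]=[CH-:2]>>C1O[C@@H:8]([CH:2]=[O:5])[CH2:4]1`, how do a forecast made from the structures alone and the calculation compare on the barrier, on the stretched bonds and on the position of the transition state?

The forecaster could see the two drawn structures, the list of bonds that change, and what was asked; it could see no geometry, no energy and no bond order. The reactant `[CH-:2]=[O+:5][CH:4]1CO[CH2:8]1` is a four-membered ring ether. Its ring carbon C4 carries the oxygen O5, drawn with a positive formal charge, and O5 is joined to the carbon C2, drawn with a negative one. The product `[O:5]=[CH:2][C@H:8]1[CH2:4]CO1` has the same kind of ring, now with an aldehyde group on C8, the ring neighbour of C4. Four bonds are exchanged: O5-C4 breaks, C8-H8 breaks, C2-C8 forms and C4-H8 forms. The reacting atoms make a ring of five at the transition state.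

The forecaster reasoned that the fragment of C2 and O5 would shift from C4 to C8 while H8 would shift the opposite way, in one event. It expected a strong release of energy, since a divalent carbon and a charged oxygen would be traded for an ordinary neutral carbonyl. The forecaster argued that two bonds breaking and two forming at once should nevertheless be demanding, and that C2 would have to reach around the oxygen bridge to C8. On the geometry it expected the new carbon-carbon bond to be long at the transition state, and it expected the carbon-oxygen bond to be stretched but not gone. The forecaster judged that the large reorganisation would balance the strong release of energy, so it expected a central transition state.

Now the saddle point of the calculation. It has a single imaginary frequency of 1285i cm-1, and it shows lengths of 1.29 Å for C8-H8 and 2.11 Å for O5-C4 and 2.40 Å for C2-C8 and 1.43 Å for C4-H8 at the transition state. For comparison, the reactant has an O5-C4 distance of 1.44 Å in the reactant as the data set optimised it, and the product has a C2-C8 distance of 1.51 Å in the product as the data set optimised it. A word on definitions: charges are IAO charges and bond orders are Wiberg bond orders in the IAO basis, at B3LYP-D3(BJ)/def2-SVP on the data set's geometries. On the two heavy-atom bonds: O5-C4 has made 70% of its change in bond order at the transition state, and C2-C8 has made 23% of its change in bond order. On the two bonds to H8: C8-H8 has made 47% of its change in bond order, and C4-H8 has made 38% of its change in bond order. Over all of them, on average the four forming and breaking bonds stand at 44% of their change in bond order.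

The question of height comes next, and its convention is this: unless something else is named, an energy here is an enthalpy at ωB97X-D3/def2-TZVP in the gas phase, and a barrier is counted from the reactant as the data set optimised it. The data set of Grambow, Pattanaik and Green gives the geometries and the energies at ωB97X-D3/def2-TZVP; ours, on these geometries, are the bond orders, the charges and any energy named at B3LYP-D3(BJ)/def2-SVP; for the saddle point the set checked that the motion of the imaginary mode fits the bonds that change, and it reports no path followed down from it. The data set lists this step in the opposite direction: the side told here as the reactant is the one that it lists as the product, and the barrier told here is counted from the data set's own energies of the saddle point and of that side. The calculation gives a 59.7 kcal/mol barrier in enthalpy at ωB97X-D3/def2-TZVP in the gas phase (above the reactant as the data set optimised it). For the step as a whole it gives a -66.3 kcal/mol reaction energy in enthalpy at ωB97X-D3/def2-TZVP in the gas phase (between the two sides as the data set optimised them). The way back has a 126.0 kcal/mol reverse barrier in enthalpy at ωB97X-D3/def2-TZVP in the gas phase (above the product as the data set optimised it).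

The verdicts, item by item. On the barrier: the blind forecast of 35.0 kcal/mol for the barrier in enthalpy at ωB97X-D3/def2-TZVP in the gas phase (above the reactant as the data set optimised it) was 24.7 kcal/mol too low. On the breaking bond to oxygen: the blind forecast of 1.90 Å for O5-C4 at the transition state was 0.21 Å too short. On the new bond between the carbons: the forecast of 2.20 Å for C2-C8 was 0.20 Å too short. On the position of the saddle point: the blind forecast that the transition state would be central holds: the saddle point is central.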